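I start with the ring. `C[C@H]1O[C@@H:4](C)[CH2:2][O:1]1` is a five-membered ring with two oxygens, and the carbon between them bears a methyl group. C4 is a ring carbon. It bears a methyl group of its own and sits next to the other ring oxygen. C2 is the ring methylene carbon, bonded to O1 and to C4. H2 is one of the hydrogens on C2.

Now the product, `C[C@@H](O[CH2:4]C)[O+:1]=[CH-:2]`. It is an open chain. C4 has become the methylene carbon of an ethyl group on oxygen. C2 is a terminal carbon with one hydrogen, drawn with a negative formal charge, and O1 is drawn positive and doubly bonded to it.

I commit to the bond changes. C4-C2 breaks, and that opens the ring. C2-H2 breaks. C4-H2 forms. So H2 moves from C2 to its neighbour C4 in the same step in which those two carbons part. At the saddle point the reacting atoms C2, H2 and C4 form a ring of three atoms.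

The structures give me no energy. How high is the barrier for this shift? How much does the number move when the same saddle point and the same minima are evaluated at other levels?

I fix the convention: the level is B3LYP-D3(BJ)/def2-SVP in the gas phase and the energies are given in electronic energy, unless something else is named; a barrier is counted from the minimum at the reactant end of the path.

The barriers come next, level by level. The calculation gives the following: with the saddle point and the minima on both sides kept as optimised at B3LYP-D3(BJ)/def2-SVP, the barrier in electronic energy above the minimum at the reactant end of the path in the gas phase comes to 80.5 kcal/mol at B3LYP-D3(BJ)/def2-SVP, 80.6 kcal/mol at B3LYP/def2-SVP, 84.0 kcal/mol at M06-2X/def2-TZVP and 83.9 kcal/mol at ωB97M-V/def2-TZVP.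

Then the two ends of the path. At the geometry's own level the calculation gives a reaction energy in electronic energy between the minima at the two ends of the path at B3LYP-D3(BJ)/def2-SVP in the gas phase that comes to 68.6 kcal/mol. Next comes a reaction energy in electronic energy between the minima at the two ends of the path at B3LYP/def2-SVP//B3LYP-D3(BJ)/def2-SVP in the gas phase that comes to 67.9 kcal/mol. Then the calculation gives a reaction energy in electronic energy between the minima at the two ends of the path at M06-2X/def2-TZVP//B3LYP-D3(BJ)/def2-SVP in the gas phase that comes to 69.2 kcal/mol. The fourth value is a reaction energy in electronic energy between the minima at the two ends of the path at ωB97M-V/def2-TZVP//B3LYP-D3(BJ)/def2-SVP in the gas phase that comes to 68.3 kcal/mol.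

Now the shifts of the barrier, in the same order of levels. In electronic energy in the gas phase, the change from B3LYP-D3(BJ)/def2-SVP to B3LYP/def2-SVP//B3LYP-D3(BJ)/def2-SVP moves the barrier, counted from the minimum at the reactant end of the path, by 0.2 kcal/mol, which counts as about the same. In electronic energy in the gas phase, the change from B3LYP-D3(BJ)/def2-SVP to M06-2X/def2-TZVP//B3LYP-D3(BJ)/def2-SVP raises the barrier, counted from the minimum at the reactant end of the path, by 3.6 kcal/mol. In electronic energy in the gas phase, the change from B3LYP-D3(BJ)/def2-SVP to ωB97M-V/def2-TZVP//B3LYP-D3(BJ)/def2-SVP raises the barrier, counted from the minimum at the reactant end of the path, by 3.4 kcal/mol.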